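Student: What does this step do at its atoms, and what allowance belongs on the barrier of a next step like it?

Tutor: Begin with the groups in the drawing, `Cl/[CH:6]=[CH:9]\[CH2:8][N:1]=[N+:7]=[N-:4]>>Cl[C@@H:6]([N:4]=[N+:7]=[N-:1])[CH:9]=[CH2:8]`: a chlorine and a hydrogen sit on C6, and the azide chain is attached to C8 through N1. The step drawn here, read from left to right, is a [3,3]-sigmatropic shift of an allylic azide (Winstein rearrangement). The reactant is a three-carbon chain with its double bond between C6 and C9, and C8 is a methylene carbon. The azide chain runs N1, N7, N4: N7 carries the formal positive charge and the terminal N4 the formal negative charge. N1-C8 breaks and N4-C6 forms. C8-C9 rises to a double bond and C9-C6 drops to a single bond. In the product, C6 is a stereocentre bearing chlorine, hydrogen, N4 and C9, C8 is a terminal methylene carbon, and N1 ends the azide chain with the formal negative charge.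

Counted from the reactant at its lowest located minimum: electronic energies, gas phase, geometries from B3LYP-D3(BJ)/def2-SVP throughout. From B3LYP/def2-SVP to B3LYP-D3(BJ)/def2-SVP this step's barrier goes from 30.8 kcal/mol to 28.4 kcal/mol: by -2.4 kcal/mol. The class's own record, 71 steps computed alike: a median move of -2.7 kcal/mol, eight of ten from -3.1 kcal/mol to -2.0 kcal/mol: this step lies inside that span. Take the barrier at B3LYP/def2-SVP of a next step computed alike and add the median of its class; the barrier at B3LYP-D3(BJ)/def2-SVP should lie within 0.7 kcal/mol of that: the sum lay that near in eight of ten or more of the steps counted. For this step the sum of 30.8 kcal/mol and the median is 28.1 kcal/mol; the barrier at B3LYP-D3(BJ)/def2-SVP is 28.4 kcal/mol, 0.3 kcal/mol away, within the allowance; without the median the distance is 2.4 kcal/mol. This step is one of the 71 steps counted.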